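`[CH3:1][OH:9].C/[N:5]=[CH:2]/c1ccc(Cl)cc1`

The alcohol carbon C1 carries three hydrogens, H1 among them, and its oxygen O9 carries H9. In the imine, N5 bears a methyl group and is double-bonded to C2, and C2 bears one hydrogen and a para-chlorophenyl ring. The step is drawn as `[CH3:1][OH:9].C/[N:5]=[CH:2]/c1ccc(Cl)cc1>>[CH2:1]=[O:9].C[NH:5][CH2:2]c1ccc(Cl)cc1`. The step drawn here, read from left to right, is an uncatalysed transfer of two hydrogens from an alcohol to an imine.

H1 moves from C1 to C2, and H9 moves from O9 to N5. H1-C1 and O9-H9 break, H1-C2 and H9-N5 form, C1-O9 rises to a double bond and C2-N5 drops to a single bond.

The forecaster pictured O9, H9, N5, C2, H1 and C1 engaged at once in one cyclic arrangement. It expected one transition state and a path with no pause at any intermediate. The forecaster reasoned that H9 would cross to N5 at small cost. It argued that this shift should make C2 a better acceptor for H1. The forecaster judged that breaking H1-C1 would be the hard part, so H9-N5 should be substantially formed before H1-C2 reached the midpoint of its formation. The forecaster thought that the para-chlorophenyl ring would stabilize the imine and leave the exchange roughly thermoneutral or slightly uphill, and it concluded that the transition state should sit centrally. The forecaster reasoned that the barrier would be governed by the lack of any metal or acid to activate either partner.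

Now to the path. What follows is electronic energy at B3LYP-D3(BJ)/def2-SVP in the gas phase wherever nothing else is named, with each barrier counted from the complex of the two partners. The charges are IAO charges and the bond orders are of Wiberg's kind, in the IAO basis. The atoms to watch along it are H9 and H1: 6% into the stretch of the path in which the bonds change, the electronic energy at B3LYP-D3(BJ)/def2-SVP in the gas phase stands at 16.4 kcal/mol above the complex of the two partners; H1-C2 is 1.92 Å long (bond order 0.05), H9-N5 is 1.55 Å long (0.17), H1-C1 is 1.11 Å long (0.90), O9-H9 is 0.99 Å long (0.71).

Do the bonds change together or one after the other? The blind forecast that H9-N5 would change before H1-C2 along the path holds: along the path H9-N5 changes before H1-C2. H9-N5 reaches half of its change at 34% of the stretch of the path in which the bonds change, and H1-C2 reaches half of its change at 55% of that stretch. On the side of the alcohol, O9-H9 reaches half of its change at 34% of that stretch, and H1-C1 reaches half of its change at 53% of that stretch. On the form of the path, the blind forecast that the path would run in one stage holds: along the path the bonds change in one stage.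

Where does the transition state lie? The transition state comes at 48% of the stretch of the path in which the bonds change. The blind forecast that the transition state would be central holds: the four forming and breaking bonds have made 56% of their change in bond order at the transition state, on average: by that measure (under 40% early, over 60% late) it is central; where it lies on the way, in per cent of the stretch, is another measure.

Back to H9 and H1: 50% into the stretch of the path in which the bonds change, the electronic energy at B3LYP-D3(BJ)/def2-SVP in the gas phase stands at 35.2 kcal/mol above the complex of the two partners; H1-C2 is 1.49 Å long (bond order 0.38), H9-N5 is 1.08 Å long (0.70), H1-C1 is 1.32 Å long (0.53), O9-H9 is 1.50 Å long (0.19). At 50% of that stretch the path is not yet at its end: the energy there lies 26.5 kcal/mol above the minimum at the product end of the path. The calculation finds a reaction energy in electronic energy between the minima at the two ends of the path at B3LYP-D3(BJ)/def2-SVP in the gas phase that comes to 8.7 kcal/mol.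

How high is the climb? The calculation arrives at a barrier in electronic energy above the complex of the two partners at ωB97M-V/def2-TZVP//B3LYP-D3(BJ)/def2-SVP in the gas phase that comes to 40.0 kcal/mol. On the path itself there is a barrier in electronic energy above the complex of the two partners at B3LYP-D3(BJ)/def2-SVP in the gas phase that comes to 35.3 kcal/mol. The blind forecast of 36.0 kcal/mol for the barrier in electronic energy above the complex of the two partners at B3LYP-D3(BJ)/def2-SVP in the gas phase was 0.7 kcal/mol too high, which counts as a hit.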